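The groups around the reacting atoms can be read straight off the drawing: `O=C(O[C@@H]1[C@H](O[C@H]([C@@]1(O)[C:8]#[CH:2])n1cc(C(=O)N)c2c(ncnc12)N)COC(C(C)C)=O)C(C)C.C1CCC(CC1)[N:7]=[N+:4]=[N-:6]>>O(C[C@H]1O[C@@H](n2cc(C(=O)N)c3c(ncnc23)N)[C@]([c:8]2[cH:2][n:6][n:4][n:7]2C2CCCCC2)(O)[C@@H]1OC(C(C)C)=O)C(=O)C(C)C`. On the substrate, the alkyne carbon C2 carries a lone hydrogen, while C8 is joined to a ring carbon of the sugar. That ring carbon bears a hydroxyl group and has two ring neighbours, one bearing an ester group and one bearing the nitrogen-linked base. On the cyclohexyl azide, the cyclohexyl ring sits on N7, the central nitrogen is N4, and N6 is the bare terminal nitrogen. Two new bonds form, C2-N6 and C8-N7. As drawn, the step is a cycloaddition of an azide to a terminal alkyne that gives the 1,5-triazole.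

What should such a pairing cost? The forecaster was shown the drawings, the bonds that change, the method and what was asked, and no number. The forecaster reasoned that the alkyne was not strongly activated, because the hydroxyl-bearing carbon next to C8 should withdraw electrons only mildly. The forecaster expected the barrier to be close to that of an ordinary alkyl azide with an unactivated terminal alkyne. This orientation should add a penalty, because the secondary cyclohexyl group on N7 would have to approach C8 and its fully substituted neighbour. The forecaster also reasoned that some contact between the partners would be lost at the saddle point, and that this should add to the cost. The forecaster expected C2-N6 to be the shorter bond at the transition state, because the open alkyne terminus and the unencumbered terminal nitrogen could approach closely. C8-N7 should be the longer of the two, because it joins two hindered centres. The origin of energies and coordinates is OrbMol v2, a neural network potential. The potential imitates ωB97M-V/def2-TZVPD. Energies and geometries both include a correction from a small network trained on like steps at the potential's target DFT level.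

What do the forming bonds measure at the saddle point? The optimised structure has 2.06 Å for C2-N6 and 2.17 Å for C8-N7 at the saddle point. The guess of 2.08 Å for C2-N6 is 0.02 Å longer than the calculated value. The forecast of 2.32 Å for C8-N7 is 0.15 Å longer than the calculated value.

Next comes the bonding at this same saddle point. Charges and Wiberg bond orders are from GFN2-xTB. The two new links show a C2-N6 bond order of 0.33 at the transition state and a C8-N7 bond order of 0.26. The alkyne and azide bonds show a C2-C8 bond order of 2.54, an N7-N4 bond order of 1.51 and an N4-N6 bond order of 2.03.

How high is the climb? Barriers are counted from the complex of both partners, as gas-phase electronic energy. The climb comes out as an activation barrier of 26.0 kcal/mol. The blind forecast of 25.0 kcal/mol for the barrier lies 1.0 kcal/mol under the calculated value. On the product side, the computation finds an energy change of -66.8 kcal/mol from start to end of the path. Only one starting arrangement and conformer of the partners was followed.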